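Trust nothing yet and read the drawing: `COc1ccc(/[N:5]=[CH:9]/[CH:2]=[C:3](/C)[CH3:1])cc1>>COc1ccc([NH:5]/[CH:9]=[CH:2]\[C:3](C)=[CH2:1])cc1`. N5 carries a phenyl ring with a methoxy group para to the nitrogen, and N5 is double-bonded to C9. C9 is joined to C2, and C2 is double-bonded to C3. C3 bears two methyl groups, and one of them is the C1 methyl that holds H1. Which bonds must change to turn one drawing into the other? H1-N5 forms and H1-C1 breaks. C1-C3 rises to a double bond, and C2-C9 rises to a double bond. C3-C2 drops to a single bond, and C9-N5 drops to a single bond. As drawn, from left to right, this step is a [1,5] sigmatropic shift of hydrogen from a methyl group, cis to the imine carbon and facing the lone pair of nitrogen, to the nitrogen of a 1-azadiene, giving a dienamine.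

What should one make of this before any number? The forecaster reasoned that no intermediate was possible, and it concluded that the path would be one continuous stage. The forecaster argued that the step would be roughly thermoneutral to mildly downhill, so the transition state should sit near the middle of the path. The forecaster reasoned that the barrier should be high because a carbon-hydrogen bond must be broken; it thought that the nitrogen end should lower the cost somewhat. The aryl group should help in the same way, the forecaster argued. The forecaster expected H1-C1 to change before H1-N5.

Now to test these claims. Energies are given in electronic energy at B3LYP-D3(BJ)/def2-SVP in the gas phase, unless something else is named, and a barrier is counted from the minimum at the reactant end of the path. Throughout, by bond order is meant the Wiberg bond order in the IAO basis. Where does H1 stand between C1 and N5? At 8% of the stretch of the path in which the bonds change the electronic energy at B3LYP-D3(BJ)/def2-SVP in the gas phase is 10.3 kcal/mol above the minimum at the reactant end of the path, with H1-N5 at 1.88 Å (bond order 0.06), H1-C1 at 1.10 Å (0.87).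

Where, then, does the transition state lie on the way from C1 to N5? The transition state lies at 44% of the stretch of the path in which the bonds change. As for the position of that saddle point, the blind forecast that the transition state would be central holds: judged by how far the bond changes have come at the transition state, 52% on average (under 40% early, over 60% late), the transition state is central; the per cent of the stretch says where it lies on the way, which is another measure. What does it cost to bring H1 there? The calculation returns a 29.3 kcal/mol barrier in electronic energy above the minimum at the reactant end of the path at ωB97M-V/def2-TZVP//B3LYP-D3(BJ)/def2-SVP in the gas phase. The path's own figure is a 25.7 kcal/mol barrier in electronic energy above the minimum at the reactant end of the path at B3LYP-D3(BJ)/def2-SVP in the gas phase. The blind forecast of 33.0 kcal/mol for the barrier in electronic energy above the minimum at the reactant end of the path at B3LYP-D3(BJ)/def2-SVP in the gas phase lies 7.3 kcal/mol over the calculated value.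

Do H1-C1 and H1-N5 change together or one after the other? At the transition state, H1-C1 and H1-N5 are about equally far along. On the sequence of these two bonds, the blind forecast that H1-C1 would change before H1-N5 along the path stays open: the calculation does not settle it.

And once H1 has passed that point, what remains of H1-C1 and H1-N5? At 75% of the stretch of the path in which the bonds change the electronic energy at B3LYP-D3(BJ)/def2-SVP in the gas phase is 13.7 kcal/mol above the minimum at the reactant end of the path, with H1-N5 at 1.03 Å (bond order 0.79), H1-C1 at 1.80 Å (0.09). At 75% of that stretch the path is not yet at its end: the energy there lies 11.1 kcal/mol above the minimum at the product end of the path. Next comes a reaction energy in electronic energy between the minima at the two ends of the path at B3LYP-D3(BJ)/def2-SVP in the gas phase that comes to 2.6 kcal/mol. The blind forecast that the path would run in one stage holds: the path has a single stage.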